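`O=[C:3]=[CH2:7].COC=[C:5]=[O:9]`

Two bonds have to form here, C7-C5 and C3-O9. In the same step C7-C3 drops to a single bond and C5-O9 drops to a single bond. The partners are the plain ketene `[CH2:7]=[C:3]=O`, where C3 carries its oxygen and C7 is the methylene end, and the methoxy ketene `COC=[C:5]=[O:9]`, where C5 carries O9 and its other neighbour bears the methoxy group. They give `CO/C=[C:5]1\[CH2:7][C:3](=O)[O:9]1`, drawn with a four-membered ring that has one oxygen in it and a carbon-carbon double bond outside the ring, carrying the methoxy group. C3 keeps its own oxygen as a carbonyl group, and O9 becomes the ring oxygen. The step drawn here, read from left to right, is a [2+2] cycloaddition of two ketenes to a 4-alkylidene beta-lactone (the diketene type).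

For a chemist looking at this pairing, the questions are plain. How high is the barrier? How much does that figure differ from one level to the next? What does the reaction energy come to?

The saddle point and the minima on both sides were optimised at B3LYP-D3(BJ)/def2-SVP; each other level named below is a single point on those geometries. The level is B3LYP-D3(BJ)/def2-SVP in the gas phase and the energies are given in electronic energy, unless something else is named; a barrier is counted from the separated molecules.

The starting figure is a barrier in electronic energy above the separated molecules at B3LYP-D3(BJ)/def2-SVP in the gas phase that comes to 11.5 kcal/mol. Now come two levels that share one basis set. The first of them gives a barrier in electronic energy above the separated molecules at B3LYP/6-31G(d)//B3LYP-D3(BJ)/def2-SVP in the gas phase that comes to 14.1 kcal/mol. The second gives a barrier in electronic energy above the separated molecules at B3LYP-D3(BJ)/6-31G(d)//B3LYP-D3(BJ)/def2-SVP in the gas phase that comes to 10.0 kcal/mol. Three other levels share another basis set. The first of these shows a barrier in electronic energy above the separated molecules at M06-2X/def2-TZVP//B3LYP-D3(BJ)/def2-SVP in the gas phase that comes to 15.2 kcal/mol. The next shows a barrier in electronic energy above the separated molecules at PBE0-D3(BJ)/def2-TZVP//B3LYP-D3(BJ)/def2-SVP in the gas phase that comes to 9.5 kcal/mol. The third shows a barrier in electronic energy above the separated molecules at ωB97X-D/def2-TZVP//B3LYP-D3(BJ)/def2-SVP in the gas phase that comes to 15.5 kcal/mol.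

Now the reaction energies, in the same order. The level that found the saddle point gives a reaction energy of -36.7 kcal/mol in electronic energy between the separate, relaxed molecules of the two sides at B3LYP-D3(BJ)/def2-SVP in the gas phase. The pair on the shared basis set gives a reaction energy of -35.5 kcal/mol in electronic energy between the separate, relaxed molecules of the two sides at B3LYP/6-31G(d)//B3LYP-D3(BJ)/def2-SVP in the gas phase and a reaction energy of -38.4 kcal/mol in electronic energy between the separate, relaxed molecules of the two sides at B3LYP-D3(BJ)/6-31G(d)//B3LYP-D3(BJ)/def2-SVP in the gas phase. Of the other three, the first two give a reaction energy of -35.3 kcal/mol in electronic energy between the separate, relaxed molecules of the two sides at M06-2X/def2-TZVP//B3LYP-D3(BJ)/def2-SVP in the gas phase and a reaction energy of -40.0 kcal/mol in electronic energy between the separate, relaxed molecules of the two sides at PBE0-D3(BJ)/def2-TZVP//B3LYP-D3(BJ)/def2-SVP in the gas phase. The third gives a reaction energy of -35.7 kcal/mol in electronic energy between the separate, relaxed molecules of the two sides at ωB97X-D/def2-TZVP//B3LYP-D3(BJ)/def2-SVP in the gas phase.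

That leaves the differences for the barrier, each counted against the level that found the saddle point, again in the same order. For the pair on the shared basis set, going from B3LYP-D3(BJ)/def2-SVP to B3LYP/6-31G(d)//B3LYP-D3(BJ)/def2-SVP, in electronic energy in the gas phase, raises the barrier, counted from the separated molecules, by 2.7 kcal/mol. Next, going from B3LYP-D3(BJ)/def2-SVP to B3LYP-D3(BJ)/6-31G(d)//B3LYP-D3(BJ)/def2-SVP, in electronic energy in the gas phase, lowers the barrier, counted from the separated molecules, by 1.4 kcal/mol. Turning to the other three, going from B3LYP-D3(BJ)/def2-SVP to M06-2X/def2-TZVP//B3LYP-D3(BJ)/def2-SVP, in electronic energy in the gas phase, raises the barrier, counted from the separated molecules, by 3.7 kcal/mol. Then going from B3LYP-D3(BJ)/def2-SVP to PBE0-D3(BJ)/def2-TZVP//B3LYP-D3(BJ)/def2-SVP, in electronic energy in the gas phase, lowers the barrier, counted from the separated molecules, by 2.0 kcal/mol. And finally, going from B3LYP-D3(BJ)/def2-SVP to ωB97X-D/def2-TZVP//B3LYP-D3(BJ)/def2-SVP, in electronic energy in the gas phase, raises the barrier, counted from the separated molecules, by 4.0 kcal/mol.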